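`CC(C)[C:1]#[N+:4][O-:5].C[C:6]#[C:2]C>>CC(C)[c:1]1[n:4][o:5][c:2](C)[c:6]1C`

`Fc1ccccc1[C:1]#[N+:4][O-:5].C[C:6]#[C:2]C>>C[c:6]1[c:1](-c2ccccc2F)[n:4][o:5][c:2]1C`

Taken from left to right as drawn, each of the two reactions is a 1,3-dipolar cycloaddition of a nitrile oxide to an alkyne.

Same in the isopropyl member and the 2-fluorophenyl member: the left-hand side holds two molecules, a nitrile oxide and an alkyne, and the alkyne is the same one, with C6 and C2 joined by a triple bond and a methyl group on each. In the nitrile oxide, C1 is triple-bonded to N4, N4 carries a positive formal charge, and O5, bonded to N4, carries a negative one. The right-hand side of each reaction is one molecule, a five-membered ring running C1, N4, O5, C2, C6 and back to C1. Two bonds are new there: C1-C6 and O5-C2. Gone are the triple bonds C1-N4 and C6-C2; each of those atom pairs stays joined, by a double bond in the ring. The formal charges on N4 and O5 are gone as well. One group differs between the two members, the group on C1. The isopropyl member has an isopropyl group there, the 2-fluorophenyl member a 2-fluorophenyl group, and on both sides of each reaction that group is bonded directly to C1, an atom whose bonds change. In the 2-fluorophenyl member the fluorine stands further off, on the ring carbon next to the one bonded to C1.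

Right-hand side less left-hand side, taken between the separate, relaxed molecules of the two sides: that is either member's reaction energy; lower means more negative or less positive, and a lower member is named only where the two differ by more than 1.0 kcal/mol; the reaction energies compared are electronic ones, for the gas phase; the structures of reactants and products were optimised once, at B3LYP-D3(BJ)/def2-SVP, and both levels use them.

At M06-2X/def2-TZVP the isopropyl member shows a reaction energy of -76.8 kcal/mol, the 2-fluorophenyl member one of -77.7 kcal/mol; neither is named as the lower, since 0.9 kcal/mol is too close to call.

At ωB97M-V/def2-TZVP the reaction energy of the isopropyl member is -82.3 kcal/mol and that of the 2-fluorophenyl member -83.4 kcal/mol; the two differ by 1.1 kcal/mol, with the 2-fluorophenyl member the lower.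

Run the 2-fluorophenyl member's reaction forwards and the isopropyl member's backwards, on paper: the energy of that exchange is the 2-fluorophenyl member's reaction energy less the isopropyl member's.

The shifts from M06-2X/def2-TZVP to ωB97M-V/def2-TZVP are -5.5 kcal/mol (the isopropyl member) and -5.7 kcal/mol (the 2-fluorophenyl member); that takes the difference from -0.9 kcal/mol to -1.1 kcal/mol: a change of 0.2 kcal/mol.

In this class, where 245 pairs of 172 reactions are counted, the median shift of a reaction energy is 4.9 kcal/mol in size, the median change of a difference 0.2 kcal/mol; eight in ten differences change by 0.6 kcal/mol or less; of 154 pairs with a lower member at M06-2X/def2-TZVP, that member is still the lower at ωB97M-V/def2-TZVP in 141, the other one in none, and the call is too close in 13; this pair is one of the pairs counted for the class.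

For one more pair from the class, the difference at M06-2X/def2-TZVP is kept as the estimate at ωB97M-V/def2-TZVP, with 0.6 kcal/mol either way covering eight cases out of ten; the ranking is kept in 141 of 154 ranked pairs; single reaction energies are shifted at least twice as much, 4.9 kcal/mol against 0.2 kcal/mol in the median; agreement between the two settings is counted; the accuracy of either level is a separate matter.

Carried over unchanged, this pair's difference would be off by 0.2 kcal/mol, within the 0.6 kcal/mol allowed; and a ranking is possible at ωB97M-V/def2-TZVP (the 2-fluorophenyl member lower) but not at M06-2X/def2-TZVP.

How often such an estimate holds was counted on some computed cases of the class; for further cases it may hold less often.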